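In `C/[CH:5]=[CH:9]\[CH2:1][O:3]/[CH:6]=[CH:4]/C1CC1` the oxygen O3 joins a three-atom unit and a two-atom unit. On one side stands the methylene carbon C1, bonded to C9, which is drawn with a double bond to C5; C5 carries a methyl group. On the other side O3 is bonded to C6, which is drawn with a double bond to C4; C4 carries a cyclopropyl ring, a ring of three carbon atoms that takes no part in the change. The product `C[C@@H:5]([CH:9]=[CH2:1])[C@@H:4](C1CC1)[CH:6]=[O:3]` has an aldehyde group at C6 and a terminal vinyl group ending in C1. Reading one drawing against the other gives the whole step. C4-C5 forms as the one new bond, and O3-C1 breaks. C6-O3 rises to a double bond and C1-C9 rises to a double bond, while C4-C6 drops to a single bond and C9-C5 drops to a single bond. C4 and C5 both become stereocentres, one bearing the cyclopropyl ring and the aldehyde carbon, the other bearing the methyl group and the vinyl group. At the saddle point the reacting atoms form a ring of six atoms, and the calculation finds it in the boat shape.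

The saddle point and the minima on both sides were optimised at B3LYP-D3(BJ)/def2-SVP in the gas phase; each further level is a single point on those structures. How high is the barrier of this step, and by how much does the number differ when another level evaluates the same structures? For what comes next, energies are given in electronic energy at B3LYP-D3(BJ)/def2-SVP in the gas phase, unless something else is named, and a barrier is counted from the reactant at its lowest located minimum.

The shifts come before the barriers, beginning with the levels that keep the name of the geometry's own. For the level without the dispersion term in its name, in electronic energy in the gas phase, the change from B3LYP-D3(BJ)/def2-SVP to B3LYP/6-31G(d)//B3LYP-D3(BJ)/def2-SVP raises the barrier, counted from the reactant at its lowest located minimum, by 3.6 kcal/mol. With the triple-zeta basis set named instead, in electronic energy in the gas phase, the change from B3LYP-D3(BJ)/def2-SVP to B3LYP-D3(BJ)/def2-TZVP//B3LYP-D3(BJ)/def2-SVP lowers the barrier, counted from the reactant at its lowest located minimum, by 1.5 kcal/mol. Turning to the next name in the series, in electronic energy in the gas phase, the change from B3LYP-D3(BJ)/def2-SVP to M06-2X/def2-TZVP//B3LYP-D3(BJ)/def2-SVP raises the barrier, counted from the reactant at its lowest located minimum, by 8.4 kcal/mol. Two levels remain, and they share a name but not a basis set. For one of them, in electronic energy in the gas phase, the change from B3LYP-D3(BJ)/def2-SVP to ωB97X-D/6-311+G(d,p)//B3LYP-D3(BJ)/def2-SVP raises the barrier, counted from the reactant at its lowest located minimum, by 5.2 kcal/mol. For the other, in electronic energy in the gas phase, the change from B3LYP-D3(BJ)/def2-SVP to ωB97X-D/def2-TZVP//B3LYP-D3(BJ)/def2-SVP raises the barrier, counted from the reactant at its lowest located minimum, by 6.6 kcal/mol.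

What, then, are the barriers themselves? In the calculation, the barrier in electronic energy above the reactant at its lowest located minimum in the gas phase, always with the saddle point and the minima on both sides as optimised at B3LYP-D3(BJ)/def2-SVP, comes to 30.0 kcal/mol at B3LYP-D3(BJ)/def2-SVP, 33.7 kcal/mol at B3LYP/6-31G(d), 28.5 kcal/mol at B3LYP-D3(BJ)/def2-TZVP, 38.5 kcal/mol at M06-2X/def2-TZVP, 35.3 kcal/mol at ωB97X-D/6-311+G(d,p) and 36.7 kcal/mol at ωB97X-D/def2-TZVP.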